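How far does the barrier of this step depend on which of two calculations I take, and what should I allow for on the next step of its kind?

Let us start from the drawing. The step in question is `CC1C[O:8][CH2:9]1>>C[C@H]1C[O+:8]=[C-:9]1.[H][H]`, and its reacting atoms are O8, C9 and the two hydrogens H9a and H9b on C9. By its class are meant the steps of two public data sets, computed anew, that share its pattern of bonds formed, broken and changed in order between the same elements.

C9 is a methylene carbon of the ring: it carries H9a and H9b, and its two other bonds go to O8 and to the ring carbon that bears the methyl group. O8 is the ring oxygen, bonded to C9 and to the second methylene carbon, and it carries nothing beyond those two ring bonds. The reactant, `CC1C[O:8][CH2:9]1`, is an oxetane, a four-membered ring of one oxygen and three carbons, with a methyl group as its one substituent. That methyl group stands on the ring carbon next to C9, and C9 itself bears hydrogen alone.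

Now the change. Both hydrogens leave the same carbon: C9-H9a breaks and C9-H9b breaks. H9a-H9b forms, and this new bond is the hydrogen molecule `[H][H]`. O8-C9 rises to a double bond. At the saddle point C9, H9a and H9b form a ring of three atoms, and O8-C9 lies outside that ring. No bond changes at the methyl group. The other product, `C[C@@H]1[C-:9]=[O+:8]C1`, still has its four-membered ring. In it C9 bears no hydrogen and a formal negative charge, and O8 bears a formal positive charge.

Counted from the minimum at the reactant end of the path: electronic energies, gas phase, geometries from B3LYP-D3(BJ)/def2-SVP throughout. Between B3LYP/def2-SVP and B3LYP-D3(BJ)/def2-SVP this step's barrier moves by -0.5 kcal/mol: from 87.7 kcal/mol to 87.2 kcal/mol. Of its class 75 steps are computed alike: for them that move has a median of -0.7 kcal/mol, and eight of ten lie between -0.9 kcal/mol and -0.5 kcal/mol: this step lies at the upper edge of that span. Add the class's median to a barrier at B3LYP/def2-SVP: in eight of ten or more of these steps the sum lay within 0.2 kcal/mol of the barrier at B3LYP-D3(BJ)/def2-SVP; on a next step of the class allow for as much. For this step too the sum came within the allowance: 87.0 kcal/mol, 0.2 kcal/mol from its barrier at B3LYP-D3(BJ)/def2-SVP; taken as it is, the barrier at B3LYP/def2-SVP misses that at B3LYP-D3(BJ)/def2-SVP by 0.5 kcal/mol; this step is itself among the 75 steps counted.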